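Put yourself where the forecaster stood. It could see the drawn step, `O=[S@:9]1[CH2:2][CH:8]=[CH:4][C@@H:3](c2ccccc2F)[O:6]1>>O=[S:9]=[O:6].Fc1ccccc1/[CH:3]=[CH:4]\[CH:8]=[CH2:2]`, together with the bonds that change, the level, the medium and the question asked. It could see no number of the calculation, and neither can you yet.

The step drawn here, read from left to right, is a retro-hetero-Diels-Alder loss of sulfur dioxide from a sultine to a diene.

What can you read off the drawing? Follow the ring round with your finger: S9, C2, C8, C4, C3 and O6 make up a six-membered ring. S9 carries a further oxygen outside the ring, and C3 carries the fluorophenyl group. C2 is a methylene end joined to S9, and the ring's one carbon-carbon double bond lies between C8 and C4. Two bonds break, C2-S9 and C3-O6. C2-C8 and C4-C3 each rise to a double bond, C8-C4 drops to a single bond, and O6-S9 rises to a double bond. The chain of the diene therefore runs C2, C8, C4, C3, with the fluorophenyl group still on C3.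

What would somebody reason from that drawing alone? The forecaster reasoned that the two breaking bonds would be unequal. It reasoned that the fluorinated ring would take up the partial positive or radical character developing at C3. The forecaster expected C3-O6 to stretch beyond a normal single bond at the transition state. The forecaster thought the carbon-sulfur bond at C2 would get no such help. It reasoned that this bond would be longer and weaker by nature, and it guessed a greater distance there.

And the barrier? The forecaster expected the entropy gain of a transition state coming apart into two fragments to help the climb.

What about the look of the transition state? The forecaster expected both bonds to be partly broken and the pi system to be partly formed. It concluded that the transition state should sit about midway between reactant and products.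

Now to the calculation. It locates a saddle point with a single imaginary frequency of 374i cm-1, and the path has a single stage. The reacting atoms form a ring of six atoms at the transition state, on an exo path.

Take the carbon-sulfur bond, where the optimised structures have a C2-S9 distance of 1.87 Å at the reactant end of the path and a C2-S9 distance of 2.22 Å at the transition state. The forecast of 2.45 Å for C2-S9 came out 0.23 Å too long. Now the carbon-oxygen bond, which shows a C3-O6 distance of 1.44 Å at the reactant end of the path and a C3-O6 distance of 1.98 Å at the transition state. For this bond, the forecast of 2.10 Å for C3-O6 came out 0.12 Å too long, which counts as a hit.

How far have these two bonds come at that point? Charges are IAO charges and bond orders are Wiberg bond orders in the IAO basis, at B3LYP-D3(BJ)/def2-SVP. The saddle point carries C2-S9 with a bond order of 0.47 at the transition state and C3-O6 with a bond order of 0.39. C2-S9 stands at 46% of its change in bond order, and C3-O6 stands at 59% of its change in bond order. On average the two breaking bonds stand at 53% of their change in bond order, with a synchronicity of 0.88 at the transition state. On where the saddle point lies along the path, the blind forecast that the transition state would be central holds: the saddle point is central.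

What does the motion across the saddle point look like? C2-S9 makes up 31% of the stretching of the two breaking bonds in the imaginary mode, and C3-O6 makes up 69% of the stretching of the two breaking bonds in the imaginary mode.

And the bonds that gain or give up order without breaking? The same structure has C2-C8 with a bond order of 1.34 at the transition state and C4-C3 with a bond order of 1.31. At the sulfur end stands O6-S9 with a bond order of 1.08, and in the middle of the carbon chain stands C8-C4 with a bond order of 1.52.

What about the two atoms that leave as sulfur dioxide with the ring oxygen's bond intact? The oxygen has a charge of -0.57 e on O6 at the reactant end of the path and a charge of -0.69 e on O6 at the transition state. The sulfur has a charge of 1.24 e on S9 at the reactant end of the path and a charge of 1.26 e on S9 at the transition state.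

Now the energies. Before you read any of them, note that unless something else is named, an energy here is a free energy (low modes after Grimme, 1 atm) at ωB97M-V/def2-TZVP on geometries from B3LYP-D3(BJ)/def2-SVP in the gas phase, and a barrier is counted from the reactant at its lowest located minimum. Where does the step end? It comes out with a reaction energy of -9.0 kcal/mol in free energy (low modes after Grimme, 1 atm) between the separate, relaxed molecules of the two sides at ωB97M-V/def2-TZVP//B3LYP-D3(BJ)/def2-SVP in the gas phase.

Does the surrounding medium move the climb? Going from the gas phase to the SMD (solvation model based on density) continuum model of toluene at B3LYP-D3(BJ)/def2-SVP, in electronic energy, moves the barrier, counted from the reactant at its lowest located minimum, by 0.2 kcal/mol, which counts as about the same. Going from the gas phase to the SMD (solvation model based on density) continuum model of acetonitrile at B3LYP-D3(BJ)/def2-SVP, in electronic energy, moves the barrier, counted from the reactant at its lowest located minimum, by 0.5 kcal/mol, which counts as about the same.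

How high is the climb itself, then? On the geometries optimised at B3LYP-D3(BJ)/def2-SVP, the saddle point's and those of the minima on both sides, the barrier in free energy (low modes after Grimme, 1 atm) above the reactant at its lowest located minimum in the gas phase comes to 20.9 kcal/mol at B3LYP-D3(BJ)/def2-SVP, 21.6 kcal/mol at B3LYP/6-31G(d), 19.6 kcal/mol at B3LYP-D3(BJ)/6-31G(d), 29.9 kcal/mol at M06-2X/6-31G(d) and 26.9 kcal/mol at ωB97M-V/def2-TZVP. The blind forecast of 27.0 kcal/mol for the barrier in free energy (low modes after Grimme, 1 atm) above the reactant at its lowest located minimum at ωB97M-V/def2-TZVP//B3LYP-D3(BJ)/def2-SVP in the gas phase came out 0.1 kcal/mol too high, which counts as a hit.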